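`[CH:1]#[CH:3].C[S:5][OH:4]>>C[S@:5]([CH:3]=[CH2:1])=[O:4]`

`[CH:1]#[CH:3].FC(F)(F)c1ccc([S:5][OH:4])cc1>>FC(F)(F)c1ccc([S@@:5]([CH:3]=[CH2:1])=[O:4])cc1`

The pair shown is made of two reactions of a single class: from left to right as drawn, a syn addition of a sulfenic acid to an alkyne over five centres, giving the vinyl sulfoxide each time.

One change between the two: the group on S5, a methyl group in the methyl member, a 4-(trifluoromethyl)phenyl group in the 4-(trifluoromethyl)phenyl member. Left-hand side, both members: the alkyne, with C1 and C3 joined by a triple bond and one hydrogen on each, plus the sulfenic acid, where S5 is singly bonded to O4 and O4 carries H4. Right-hand side, both members: one molecule, the vinyl sulfoxide. On that side the new bonds are C3-S5 and C1-H4; O4-H4 is lost. C1-C3 is a double bond there, and the sulfur-oxygen bond is drawn double too. C3 is the vinyl carbon on sulfur, and C1 is the methylene end, carrying the former H4. Where the changed group sits: on S5 on both sides, and S5 is an atom whose bonds change. In the methyl member its carbon is bonded straight to S5. In the 4-(trifluoromethyl)phenyl member a ring carbon is bonded to S5, and the trifluoromethyl group stands para to that carbon, with the ring between it and S5.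

In the solvent model no structure is relaxed again: reactants and products stand as optimised in the gas phase; the level B3LYP-D3(BJ)/def2-SVP and electronic energy are common to the four reaction energies; which member has the lower, that is the more negative, reaction energy is said only for differences above 1.0 kcal/mol; one definition serves both members: right-hand side less left-hand side, taken between the separate, relaxed molecules of the two sides.

In the gas phase, -27.7 kcal/mol is computed as the reaction energy of the methyl member, -25.3 kcal/mol as that of the 4-(trifluoromethyl)phenyl member: a difference of 2.4 kcal/mol, and the methyl member lies lower.

The reaction energies in a conductor-like polarizable continuum model of toluene are -27.1 kcal/mol (the methyl member) and -24.1 kcal/mol (the 4-(trifluoromethyl)phenyl member); the two differ by 3.0 kcal/mol, with the methyl member the lower.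

The difference, the 4-(trifluoromethyl)phenyl member's reaction energy less the methyl member's, is what a formal exchange would cost or give: the 4-(trifluoromethyl)phenyl member's reaction forwards together with the methyl member's backwards.

The methyl member's reaction energy shifts by +0.6 kcal/mol between the gas phase and the conductor-like model of toluene; the 4-(trifluoromethyl)phenyl member's shifts by +1.2 kcal/mol; the difference between the two changes by 0.6 kcal/mol, from +2.4 kcal/mol to +3.0 kcal/mol.

In this class, where 217 pairs of 172 reactions are counted, a pair's difference changes by a median of 0.3 kcal/mol, against 0.5 kcal/mol for a reaction energy alone, both as sizes; in eight pairs out of ten the change is 0.5 kcal/mol or less; a lower member is named in the gas phase in 144 pairs; in the conductor-like model of toluene that member stays lower in 137, gives way in none, and the call is too close in 7; that count includes this pair.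

In the case of one more pair from this class, the difference in the gas phase is kept as the estimate in the conductor-like model of toluene, with 0.5 kcal/mol either way covering eight cases out of ten; the ranking is kept in 137 of 144 ranked pairs; for a single reaction energy the median shift is 0.5 kcal/mol, above the difference's 0.3 kcal/mol yet under two times that; the accuracy of the continuum model is not what these counts test.

This pair: a change of 0.6 kcal/mol in the difference, outside the 0.5 kcal/mol that covers eight pairs in ten; the ranking is the same both times: the methyl member lies lower in the gas phase and in the conductor-like model of toluene.

How often such an estimate holds was counted on some computed cases of the class; for further cases it may hold less often.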